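`C1CC1[N+:1](=[CH2:4])[O-:2].N#Cc1cccc([C:5]#[CH:3])c1`

Student: What changes in this cycloaddition when the group on N1 of the nitrone is cyclopropyl in one case and (methoxycarbonyl)methyl in the other?

Tutor: Begin with what the drawing tells you. The cyclopropyl member is `C1CC1[N+:1](=[CH2:4])[O-:2].N#Cc1cccc([C:5]#[CH:3])c1>>N#Cc1cccc([C:5]2=[CH:3][O:2][N:1](C3CC3)[CH2:4]2)c1`. In the nitrone `[CH2:4]=[N+:1]([O-:2])C1CC1`, N1 carries a formal positive charge and O2 a formal negative one, C4 is a plain methylene end, and the cyclopropyl ring hangs on N1. The partner `[CH:3]#[C:5]c1cccc(C#N)c1` has a terminal carbon C3 and an internal carbon C5, and C5 bears the ring with the cyano group. The other member starts from `C=[N+]([O-])CC(=O)OC` and meets the same alkyne.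

Now read off the bonds. C4-C5 and O2-C3 form, and the product `N#Cc1cccc([C:5]2=[CH:3][O:2][N:1](C3CC3)[CH2:4]2)c1` has a five-membered ring. C4-N1 is drawn double in the nitrone and single in the product, while C5-C3 is drawn triple in the alkyne and double in the product. The group that varies sits on N1, an atom that neither gains nor loses a neighbour as drawn. N1 is joined directly to C4 and O2, the two nitrone atoms that each gain a bond.

What would one predict from that alone? The forecaster reasoned that the cyclopropyl group would donate into N1 and lift the filled frontier orbital of the nitrone. That lift should help the interaction with the alkyne, which the forecaster thought electron-poor because of the cyano group. The forecaster argued that the ester would pull density from N1 and weaken that interaction. It also expected the flexible ester arm to comfort O2 in the free nitrone, and that comfort should be partly lost as O2 engages C3. The forecaster concluded that the cyclopropyl member would have the lower barrier by a margin that it named.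

Unless something else is named, barriers are counted from the separated molecules and given in electronic energy, in the gas phase, at ωB97M-V/def2-TZVP//B3LYP-D3(BJ)/def2-SVP. The blind forecast that the cyclopropyl member would have the lower barrier does not hold: the barrier in electronic energy above the separated molecules at ωB97M-V/def2-TZVP//B3LYP-D3(BJ)/def2-SVP in the gas phase for the (methoxycarbonyl)methyl member, 10.0 kcal/mol, is lower than that for the cyclopropyl member, 13.5 kcal/mol. On the size of the gap, the blind forecast of 1.5 kcal/mol for the gap by which the cyclopropyl member would lie below the other, both barriers taken in electronic energy above the separated molecules at ωB97M-V/def2-TZVP//B3LYP-D3(BJ)/def2-SVP in the gas phase, came out 5.0 kcal/mol too large. For the pair, the barrier in electronic energy above the separated molecules at ωB97M-V/def2-TZVP//B3LYP-D3(BJ)/def2-SVP in the gas phase of the cyclopropyl member lies 3.5 kcal/mol above that of the (methoxycarbonyl)methyl member.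

Next, look inside the two transition states. Bond orders are Wiberg bond orders in the IAO basis and charges are IAO charges, at B3LYP-D3(BJ)/def2-SVP. The varied group stands on N1, so the bonds to ask about are those growing from its two neighbours, O2-C3 and C4-C5. Start with the cyclopropyl nitrone: O2-C3 and C4-C5 are about equally far along at the transition state of the cyclopropyl member. Then the other nitrone: O2-C3 and C4-C5 are about equally far along at the transition state of the (methoxycarbonyl)methyl member.

Where on the path do these saddle points stand? The transition state is early in both members. Turning to overall progress and to the charges on the four reacting atoms, the two members are about the same in the mean share of their change in bond order that the two forming bonds have made, the charge on C4, the charge on O2, the charge on C5, the charge on C3 and the synchronicity, all at the transition state.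

What about the end of the step, the finished ring? There, the reaction energy in electronic energy between the separate, relaxed molecules of the two sides at ωB97M-V/def2-TZVP//B3LYP-D3(BJ)/def2-SVP in the gas phase for the cyclopropyl member, -51.5 kcal/mol, is higher than that for the (methoxycarbonyl)methyl member, -54.2 kcal/mol. Last, for the method that produced the geometries, the barrier in electronic energy above the separated molecules at B3LYP-D3(BJ)/def2-SVP in the gas phase for the cyclopropyl member, 9.2 kcal/mol, is higher than that for the (methoxycarbonyl)methyl member, 4.0 kcal/mol.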